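`C[C:8](=[C:5](N)N)/[CH:7]=[C:1](/C)O`

Along a chain of four carbon atoms, C5, C8, C7 and C1, the reactant carries two amino groups on C5, a methyl group on C8, one hydrogen on C7, and a methyl group and a hydroxyl group on C1. The step as drawn is `C[C:8](=[C:5](N)N)/[CH:7]=[C:1](/C)O>>C[C:8]1=[CH:7][C:1](C)(O)[C:5]1(N)N`. In this step a carbon-carbon bond forms, a carbon-carbon single bond becomes a double bond and two carbon-carbon double bonds become single bonds; the steps of its class, steps that start from one molecule, taken from a public data set and computed anew, all share this pattern of bonds between the same elements. In the steps of one class the same bonds change and the same ones share an atom; the members have at most 10 non-hydrogen atoms. The reactant is a neutral open-chain diene: C5 and C8 share one double bond, C7 and C1 share the other, and a single bond joins C8 to C7. The hydroxyl group on doubly bonded C1 makes that end of the diene an enol. The two ends of the diene, C5 and C1, are the atoms that join. C5-C1 forms, C5-C8 drops to a single bond, C1-C7 drops to a single bond, and C8-C7 rises to a double bond. At the saddle point the reacting atoms form a ring of four atoms. The product is a neutral isomer of the reactant, a cyclobutene, with a four-membered carbon ring. Its double bond joins C8, with the methyl group, to C7, with the hydrogen, and the neighbouring ring atoms are now saturated, C5 bearing both amino groups and C1 the methyl and hydroxyl groups. Geometries from B3LYP-D3(BJ)/def2-SVP; on them electronic energies in the gas phase, barriers from the minimum at the reactant end of the path. At B3LYP-D3(BJ)/def2-SVP this step's barrier is 51.5 kcal/mol, at ωB97M-V/def2-TZVP 50.8 kcal/mol: a move by -0.7 kcal/mol. Its class, 388 steps computed alike, has a median of +1.2 kcal/mol for that change, with eight of ten from -0.1 kcal/mol to +2.5 kcal/mol: this step lies under the lower end of that span. The allowance, 1.3 kcal/mol, is larger than the class's median move, +1.2 kcal/mol: on a next step of this class computed alike expect the barrier at ωB97M-V/def2-TZVP within 1.3 kcal/mol of the barrier at B3LYP-D3(BJ)/def2-SVP with the median added, as in eight of ten or more of these steps; on a single step the median may bring the sum nearer or take it further off. With nothing added this step's barrier at B3LYP-D3(BJ)/def2-SVP lies 0.7 kcal/mol from the one at ωB97M-V/def2-TZVP; the class's median brings it to 52.7 kcal/mol, which is 1.9 kcal/mol off: outside the allowance; on this step the median added makes the miss larger, not smaller. The 388 steps counted include this step.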